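Which bonds change between which atoms in the step `Br[C:9]#[N+:7][O-:5].C=CCOC(=O)[CH:3]=[CH2:6]>>C=CCOC(=O)[C@@H:3]1[O:5][N:7]=[C:9](Br)[CH2:6]1`, and what barrier does the calculation give for it?

In `[O-:5][N+:7]#[C:9]Br`, C9 carries a bromine atom and stands at one end of a chain of three atoms, C9, N7 and O5. C9-N7 is drawn as a triple bond, N7 bears a formal positive charge and O5 bears a formal negative charge. In `C=CCOC(=O)[CH:3]=[CH2:6]`, the reacting double bond is C6-C3. C6 is a methylene end with two hydrogens, while C3 bears one hydrogen and the ester group, whose carbonyl carbon is bonded directly to C3. The alkoxy oxygen of that ester carries an allyl group, and the carbon-carbon double bond of this allyl group is unlabelled and stands unchanged in the product. As drawn, from left to right, this step is a 1,3-dipolar cycloaddition of a nitrile oxide to an alkene.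

The two ends of the three-atom chain bond to the two carbons of the alkene. C9 bonds to the methylene end, and C9-C6 forms. O5 bonds to the carbon bearing the ester group, and O5-C3 forms. In the same step, C9-N7 drops to a double bond and C6-C3 drops to a single bond. O5-N7 is drawn as a single bond on each side of the arrow, and the formal charges on N7 and O5 are absent from the drawn product. The new feature of `C=CCOC(=O)[C@H:3]1[CH2:6][C:9](Br)=[N:7][O:5]1` is a ring of five atoms, closed by the two new bonds. In this ring, C9 bears the bromine atom and a double bond to N7, C6 is a methylene between C3 and C9, and C3 bears hydrogen, the ester group and O5.

Both barriers are electronic energies in the gas phase, counted from the complex of the two partners, on geometries from B3LYP-D3(BJ)/def2-SVP. The two molecules first bind to a complex that lies 5.4 kcal/mol below them at M06-2X/def2-TZVP; from the separated molecules the saddle point stands at 9.8 kcal/mol: the barriers here count from the complex, where the climb starts. This step's barrier is 15.2 kcal/mol at M06-2X/def2-TZVP and 13.0 kcal/mol at ωB97M-V/def2-TZVP: it moves by -2.2 kcal/mol. That move has a median of -2.7 kcal/mol in its class (1,474 steps computed alike) and runs from -3.3 kcal/mol to -1.8 kcal/mol in eight of ten: this step lies inside that span. For a next step of this class computed alike: add the class's median to the barrier at M06-2X/def2-TZVP and allow for 0.9 kcal/mol: in eight of ten or more of these steps the sum lay that near the barrier at ωB97M-V/def2-TZVP. For this step too the sum came within the allowance: 12.5 kcal/mol, 0.5 kcal/mol from its barrier at ωB97M-V/def2-TZVP; without the median added the miss is 2.2 kcal/mol; this step is itself among the 1,474 steps counted.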